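Bonds first, and I read them off `[C-:3]#[O+:7].[H]/N=[CH:9]\[OH:8]>>[H]/N=[CH:9]\[C:3](=[O:7])[OH:8]`. C3-C9 forms. C3-O8 forms. C9-O8 breaks. C3-O7 is drawn triple in the reactant and double in the product. So C3 ends up between C9 and O8, and O7 stays on C3 alone. The rest stays as drawn: C9 keeps its double bond to nitrogen, and O8 keeps its hydrogen.

I treat all of this as one step with one saddle point. At that saddle point three of the four labelled atoms form a ring, and a bond that changes lies outside it. I have one set of geometries. The saddle point and the minima on both sides were optimised at B3LYP-D3(BJ)/def2-SVP in gas phase. Every other level is a single point on those geometries.

I stop and list what I need. How high is the barrier at the level of the geometry? What does each of the other levels give for this same saddle point? How far does each stand from that first number?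

One convention comes before any energy. The level is B3LYP-D3(BJ)/def2-SVP in the gas phase and the energies are given in electronic energy, unless something else is named; a barrier is counted from the separated molecules.

I start with the geometry's own level, and the calculation gives a barrier of 58.1 kcal/mol in electronic energy above the separated molecules at B3LYP-D3(BJ)/def2-SVP in the gas phase. I commit to that as my reference. Now I turn to the next single point on the same structures. It brings a barrier of 60.3 kcal/mol in electronic energy above the separated molecules at B3LYP/def2-SVP//B3LYP-D3(BJ)/def2-SVP in the gas phase. The remaining single point brings a barrier of 65.4 kcal/mol in electronic energy above the separated molecules at ωB97M-V/def2-TZVP//B3LYP-D3(BJ)/def2-SVP in the gas phase.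

Now I set each single point against my reference, in the same order. Set against B3LYP-D3(BJ)/def2-SVP, B3LYP/def2-SVP//B3LYP-D3(BJ)/def2-SVP raises the barrier, counted from the separated molecules, by 2.3 kcal/mol, both in electronic energy in the gas phase. For the remaining level, set against B3LYP-D3(BJ)/def2-SVP, ωB97M-V/def2-TZVP//B3LYP-D3(BJ)/def2-SVP raises the barrier, counted from the separated molecules, by 7.3 kcal/mol, both in electronic energy in the gas phase.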